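Look at the starting molecule `C[C:5](=O)[CH2:4][C@H:6](O)[NH2:8]` and see what sits where. C5 is a ketone carbon: it carries a methyl group and a doubly bonded oxygen, and its remaining bond goes to the methylene carbon C4. C4 in turn is joined to C6, and C6 bears a hydroxyl group, one hydrogen and the amino nitrogen N8. So you have a chain C5, C4, C6, N8 with a carbonyl group at one end and an amino group at the other.

Now look at the products, `O[CH:6]=[CH2:4]` and `C[C:5](=O)[NH2:8]`. What has to happen? The nitrogen ends up on the carbonyl carbon, so C5-N8 forms. The methylene carbon lets go of the carbonyl carbon, so C4-C5 breaks. The nitrogen leaves its old carbon, so C6-N8 breaks. And C6-C4 rises to a double bond, which gives the enol its alkene. One bond made, two bonds broken, one single bond turned into a double bond. How are the reacting atoms arranged at the saddle point? C5, C4, C6 and N8 form a ring of four atoms there.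

You will want an energy for this, and that needs a convention. Take this down: unless something else is named, an energy here is an electronic energy at B3LYP-D3(BJ)/def2-SVP in the gas phase, and a barrier is counted from the minimum at the reactant end of the path. The saddle point and the minima on both sides were optimised at B3LYP-D3(BJ)/def2-SVP; each of the other levels is a single point on those geometries.

Here are the questions for today. How does the barrier differ when you keep these structures and only exchange the level? Which way does each shift go, and by how much? And how high is the barrier itself at each level?

Shifts before totals. Start with the level that keeps the basis set of the geometry: set against B3LYP-D3(BJ)/def2-SVP, B3LYP/def2-SVP//B3LYP-D3(BJ)/def2-SVP moves the barrier, counted from the minimum at the reactant end of the path, by 0.6 kcal/mol, which counts as about the same, both in electronic energy in the gas phase. Next in line, set against B3LYP-D3(BJ)/def2-SVP, M06-2X/def2-TZVP//B3LYP-D3(BJ)/def2-SVP raises the barrier, counted from the minimum at the reactant end of the path, by 4.0 kcal/mol, both in electronic energy in the gas phase. And for the remaining level, set against B3LYP-D3(BJ)/def2-SVP, ωB97M-V/def2-TZVP//B3LYP-D3(BJ)/def2-SVP raises the barrier, counted from the minimum at the reactant end of the path, by 3.7 kcal/mol, both in electronic energy in the gas phase.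

What are the barriers, then, for this four-membered saddle point? Write them side by side in your notes: with the saddle point and the minima on both sides kept as optimised at B3LYP-D3(BJ)/def2-SVP, the barrier in electronic energy above the minimum at the reactant end of the path in the gas phase comes to 61.0 kcal/mol at B3LYP-D3(BJ)/def2-SVP, 61.6 kcal/mol at B3LYP/def2-SVP, 65.0 kcal/mol at M06-2X/def2-TZVP and 64.7 kcal/mol at ωB97M-V/def2-TZVP.

And the two ends of the path, how do they stand to each other? At the geometry's own level the calculation yields a reaction energy in electronic energy between the minima at the two ends of the path at B3LYP-D3(BJ)/def2-SVP in the gas phase that comes to 4.7 kcal/mol. Beside it you can set a reaction energy in electronic energy between the minima at the two ends of the path at B3LYP/def2-SVP//B3LYP-D3(BJ)/def2-SVP in the gas phase that comes to 2.7 kcal/mol. The third entry is a reaction energy in electronic energy between the minima at the two ends of the path at M06-2X/def2-TZVP//B3LYP-D3(BJ)/def2-SVP in the gas phase that comes to 7.1 kcal/mol. The fourth entry in your notes is a reaction energy in electronic energy between the minima at the two ends of the path at ωB97M-V/def2-TZVP//B3LYP-D3(BJ)/def2-SVP in the gas phase that comes to 7.3 kcal/mol.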